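The bonds to be made and broken, named by their atom labels, are read from the drawing `C[N+:9]([C-:6](c1cccc(Cl)c1)[CH:4]=[CH2:3])=[CH2:2]>>C[N:9]1[C:6](c2cccc(Cl)c2)=[CH:4][CH2:3][CH2:2]1`. The step drawn here, read from left to right, is a 1,5-electrocyclisation of a C-vinyl azomethine ylide. C2-C3 is the one new bond on the product side, and it joins the two terminal methylene carbons of the reactant. No pair of atoms bonded in the reactant comes apart; the rest of the change lies in the drawn bond orders. N9-C2 drops to a single bond, C4-C3 drops to a single bond, and C6-C4 rises to a double bond. The reactant is an open chain with two formal charges: a positive nitrogen, N9, bonded to a negative carbon, C6. N9 carries a methyl group and is double-bonded to the methylene carbon C2. C6 carries a meta-chlorophenyl ring and the vinyl group C4-C3. The product has no formal charge. It is a five-membered ring of one nitrogen and four carbons. In this ring, C2 and C3 are methylene groups, C4 holds one hydrogen, and C6 bears the meta-chlorophenyl ring, while N9 bears the methyl group. The comparison is of electronic energies in the gas phase; only the level of the energy changes: the geometries are those of B3LYP-D3(BJ)/def2-SVP; by reaction energy is meant the difference between the reactant and the product, each at its lowest located minimum. At B3LYP-D3(BJ)/def2-SVP this step's reaction energy is -38.2 kcal/mol; at ωB97M-V/def2-TZVP it is -46.3 kcal/mol, a shift of -8.1 kcal/mol. Within the class, over 124 counted steps, the shift has its median at -6.4 kcal/mol; -8.1 kcal/mol to -3.9 kcal/mol holds eight of ten; among those counted, this step lies at the lower end of that span. For a further step of this class, take 6.4 kcal/mol off the value at B3LYP-D3(BJ)/def2-SVP, and the result estimates its reaction energy at ωB97M-V/def2-TZVP; the margin is 2.5 kcal/mol, as far as that span reaches from the median; such a margin covers the move from one level to the other and says nothing of the error left at the second. Applied to this step, the rule turns -38.2 kcal/mol into -44.6 kcal/mol (less 6.4 kcal/mol), against -46.3 kcal/mol at ωB97M-V/def2-TZVP, a gap of 1.7 kcal/mol, inside the margin.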